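`CC/[CH:1]=[N+:2](/C)[CH2-:3].C[C:8](CC#N)=[CH2:7]`

You start from the ring of five atoms in which the bonds change: C1, N2 and C3 from one partner, C7 and C8 from the other. Here is the reaction as drawn: `CC/[CH:1]=[N+:2](/C)[CH2-:3].C[C:8](CC#N)=[CH2:7]>>CC[C@H:1]1[N:2](C)[CH2:3][C@@:8](C)(CC#N)[CH2:7]1`. As drawn, from left to right, this step is a 1,3-dipolar cycloaddition of an azomethine ylide to an alkene.

Read the partners one at a time. In `CC/[CH:1]=[N+:2](/C)[CH2-:3]`, C1 carries an ethyl group and a hydrogen and is drawn doubly bonded to N2. N2 carries a methyl group and the formal positive charge, and C3 is a methylene end with the formal negative charge. In `C[C:8](CC#N)=[CH2:7]`, C7 is a terminal methylene doubly bonded to C8, and C8 carries a methyl group and a cyanomethyl group.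

What must change? Two bonds form, C1-C7 and C3-C8. C1-N2 drops to a single bond, and C7-C8 drops to a single bond. The product `CC[C@H:1]1[N:2](C)[CH2:3][C@@:8](C)(CC#N)[CH2:7]1` is a ring of five atoms, with the ethyl group on C1, the methyl group on N2, and both the methyl and the cyanomethyl groups on C8. The path in this calculation is the endo one, with the methyl group on the alkene as reference group.

That is all the drawing tells you, so now let us walk the path. Two conventions come with it. Unless something else is named, barriers are counted from the complex of the two partners and given in electronic energy, in the gas phase, at B3LYP-D3(BJ)/def2-SVP. Bond orders are Wiberg bond orders in the IAO basis.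

Keep your eye on the atom pairs C1 and C7, and C3 and C8. Once 2% of the stretch of the path in which the bonds change lies behind, the electronic energy at B3LYP-D3(BJ)/def2-SVP in the gas phase has come to 1.7 kcal/mol above the complex of the two partners; C1-C7 measures 2.82 Å (bond order 0.07), C3-C8 measures 2.90 Å (0.07).

Where does the transition state lie? The transition state is reached at 36% of the stretch of the path in which the bonds change.

How high is the barrier? The calculation gives a 4.4 kcal/mol barrier at B3LYP-D3(BJ)/def2-SVP in the gas phase, in electronic energy, above the complex of the two partners. Beside it stands a 6.8 kcal/mol barrier at ωB97M-V/def2-TZVP//B3LYP-D3(BJ)/def2-SVP in the gas phase, in electronic energy, above the complex of the two partners.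

How far have the two forming bonds come at that saddle point? The two forming bonds have made 24% of their change in bond order at the transition state, on average: by that measure (under 40% early, over 60% late) it is early; where it lies on the way, in per cent of the stretch, is another measure.

Which of the two, C1-C7 or C3-C8, has come further there? At the transition state, C1-C7 and C3-C8 are about equally far along.

And over the whole stretch, do these two bonds change together or one after the other? Along the path C1-C7 and C3-C8 change together. C1-C7 has made half of its change by 54% of the stretch of the path in which the bonds change, and C3-C8 has made half of its change by 55% of that stretch. The path runs in one stage.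

Now look once more at C1 and C7, and at C3 and C8. Once 98% of the stretch of the path in which the bonds change lies behind, the electronic energy at B3LYP-D3(BJ)/def2-SVP in the gas phase has come to 43.2 kcal/mol below the complex of the two partners; C1-C7 measures 1.74 Å (bond order 0.92), C3-C8 measures 1.69 Å (0.90).

The point at 98% of that stretch is not the path's end: its energy stands 13.4 kcal/mol above the minimum at the product end of the path. The step has a reaction energy of -56.6 kcal/mol at B3LYP-D3(BJ)/def2-SVP in the gas phase, in electronic energy, between the minima at the two ends of the path.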